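Look at the groups on the reacting atoms in `O=c1o[cH:1][cH:5][cH:9][cH:6]1.C[C:4](C(F)(F)F)=[CH2:2]>>C[C@:4]1(C(F)(F)F)[C@@H:1]2OC(=O)[C@@H:6]([CH:9]=[CH:5]2)[CH2:2]1`. As drawn, from left to right, this step is a Diels-Alder reaction of a 2-pyrone with an alkene. Which atoms carry what? Start with the six-membered ring of the pyrone. C1 is bonded to the ring oxygen and C6 to the carbonyl carbon, and each bears one hydrogen. C5 and C9 stand between them, each with one hydrogen as well. And the alkene? C4 bears a methyl group and a trifluoromethyl group, while C2 is a methylene end. Which bonds must change? The methylene end joins the ring at the carbon next to the carbonyl carbon: C6-C2 forms. The substituted alkene carbon joins the ring at the carbon next to the ring oxygen: C1-C4 forms. C2-C4 drops to a single bond, C5-C1 and C6-C9 each drop to a single bond, and C9-C5 rises to a double bond. What is new in the product? A ring of six carbons runs through C1, C5, C9, C6, C2 and C4, and the ring oxygen and the carbonyl carbon now span C1 and C6 as a bridge. C4 now bears four carbons: the methyl carbon, the trifluoromethyl carbon, C1 and C2. On geometries from B3LYP-D3(BJ)/def2-SVP throughout: electronic energies in the gas phase, with barriers from the separated molecules. 15.0 kcal/mol at B3LYP-D3(BJ)/def2-SVP, 19.8 kcal/mol at ωB97M-V/def2-TZVP: this step's barrier moves by +4.8 kcal/mol between the two. The 180 steps of its class computed alike show +4.7 kcal/mol in the median for that change, eight of ten between +3.9 kcal/mol and +6.2 kcal/mol: this step lies inside that span. For a next step computed alike expect the barrier at ωB97M-V/def2-TZVP within 1.5 kcal/mol of its barrier at B3LYP-D3(BJ)/def2-SVP plus the class's median: the sum lay that near in eight of ten or more of the steps counted. Left as it stands, this step's 15.0 kcal/mol at B3LYP-D3(BJ)/def2-SVP lies 4.8 kcal/mol from its barrier at ωB97M-V/def2-TZVP; once the median is added the distance is 0.1 kcal/mol (the sum: 19.7 kcal/mol): within the allowance. The 180 steps counted do not include this step.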